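`C/[N+:7]([CH2-:3])=[CH:8]\[C:6](C)=O.CO[C:9]#[CH:5]>>CO[C:9]1=[CH:5][CH2:3][N:7](C)[C@@H:8]1[C:6](C)=O`

`CC(=O)/[CH:8]=[N+:7](\C)[CH2-:3].CC(C)[C:9]#[CH:5]>>CC(=O)[C@H:8]1[N:7](C)[CH2:3][CH:5]=[C:9]1C(C)C`

One class holds both reactions shown: taken from left to right as drawn, either one is a 1,3-dipolar cycloaddition of an azomethine ylide to an alkyne.

The methoxy member and the isopropyl member differ in a single group: where the alkyne of the methoxy member bears a methoxy group on C9, the alkyne of the isopropyl member bears an isopropyl group. The left-hand side of each reaction holds two molecules, the same azomethine ylide and a terminal alkyne. The ylide has a formal negative charge on its methylene end C3, a formal positive charge on N7, a carbon-nitrogen double bond, and an acetyl group on C8. The right-hand side holds one neutral molecule. It contains a five-membered ring with one nitrogen atom. Two bonds form in both reactions: C8-C9 and C3-C5. C9-C5, triple on the left, is double on the right. The carbon-nitrogen double bond of the ylide is gone, and the nitrogen carries only single bonds in the product. The changed group sits directly on C9 on both sides: on the left on an alkyne carbon, on the right on a ring carbon of the double bond, an atom that also carries the new bond C8-C9. In the methoxy member its oxygen atom is bonded to C9, in the isopropyl member its central carbon atom.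

The four reaction energies are electronic energies, computed for the gas phase; right-hand side less left-hand side, taken between the separate, relaxed molecules of the two sides: that is either member's reaction energy; lower means more negative or less positive, and a lower member is named only where the two differ by more than 1.0 kcal/mol; the four numbers rest on the structures optimised at B3LYP-D3(BJ)/def2-SVP.

Taken at M06-2X/def2-TZVP, the reaction energy is -77.5 kcal/mol in the methoxy member's case and -70.0 kcal/mol in the isopropyl member's: a difference of 7.5 kcal/mol, and the methoxy member lies lower.

The methoxy member has a reaction energy of -83.6 kcal/mol at ωB97M-V/def2-TZVP, the isopropyl member one of -75.8 kcal/mol: the methoxy member is lower in reaction energy by 7.8 kcal/mol.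

On paper, the isopropyl member's reaction forwards and the methoxy member's backwards add up to an exchange, whose energy is the isopropyl member's reaction energy less the methoxy member's.

As the level changes, the methoxy member's reaction energy shifts by -6.1 kcal/mol, the isopropyl member's by -5.8 kcal/mol; the difference between the two changes by 0.3 kcal/mol, from +7.5 kcal/mol to +7.8 kcal/mol.

In this class, where 876 pairs of 582 reactions are counted, this change of level shifts a reaction energy by 5.6 kcal/mol and the difference within a pair by 0.4 kcal/mol, median sizes; in eight pairs out of ten the difference changes by at most 0.9 kcal/mol; a lower member can be named at M06-2X/def2-TZVP in 762 pairs: at ωB97M-V/def2-TZVP the same member is lower in 750, the other in none, and the call is too close in 12; this pair is one of the pairs counted for the class.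

In the case of one more pair from this class, no correction is applied: the difference at M06-2X/def2-TZVP is taken over at ωB97M-V/def2-TZVP, and eight times out of ten that misses by 0.9 kcal/mol or less; the ranking is kept in 750 of 762 ranked pairs; one reaction energy alone shifts by 5.6 kcal/mol in the median, at least double the 0.4 kcal/mol of a difference; the 0.9 kcal/mol reflects how the differences scatter, not how accurate either level is.

The rule, applied to this pair, misses by 0.3 kcal/mol, within the 0.9 kcal/mol allowed; the ranking is the same both times: the methoxy member lies lower at M06-2X/def2-TZVP and at ωB97M-V/def2-TZVP.

How often such an estimate holds was counted on some computed cases of the class; for further cases it may hold less often.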